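The reactant `C[NH:6][N:1](C)[CH2:5][CH:9]=O` is a chain. N6 carries a hydrogen and a methyl group and is bonded to N1. N1 carries its own methyl group and the methylene carbon C5. C5 is bonded to C9, the carbon of the aldehyde group. With labels, the whole change is `C[NH:6][N:1](C)[CH2:5][CH:9]=O>>C[N:1]=[CH2:5].C[NH:6][CH:9]=O`.

Which bonds must change? The new bond N6-C9 forms, C5-C9 breaks and N1-N6 breaks. In the drawn products C5-N1 rises to a double bond in `[CH2:5]=[N:1]C`, and the aldehyde carbon ends up on nitrogen in `C[NH:6][CH:9]=O`. N6, N1, C5 and C9 follow one another in the chain, so the reacting atoms form a ring of four atoms at the transition state.

What would one expect from the structures alone? The forecaster reasoned that the lone pair on N6 would reach for the carbonyl carbon at the outset, and that the nitrogen-nitrogen bond would let go only once the amide linkage was taking shape. The forecaster argued that a four-membered cyclic arrangement and the cleavage of a carbon-carbon bond should cost a good deal of energy, while the nucleophilic nitrogen and the polar carbonyl group should ease that cost. It reasoned that bond making would be ahead of bond breaking at the saddle point, so the transition state should be central. The forecaster concluded that addition preceding fragmentation would give a path in two stages.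

Two conventions are needed for the walk along the path. For the energies, what follows is electronic energy at B3LYP-D3(BJ)/def2-SVP in the gas phase wherever nothing else is named, with each barrier counted from the minimum at the reactant end of the path. For the bonds, by bond order is meant the Wiberg bond order in the IAO basis.

Where do the atoms of the four-membered ring stand near the reactant end? In the calculation, at 26% of the stretch of the path in which the bonds change the electronic energy at B3LYP-D3(BJ)/def2-SVP in the gas phase is 23.8 kcal/mol above the minimum at the reactant end of the path, with N6-C9 at 1.87 Å (bond order 0.37), C5-C9 at 1.56 Å (0.92), N1-N6 at 1.44 Å (0.98).

The next thing to look for is the top of the climb. On the path, the transition state lies at 65% of the stretch of the path in which the bonds change. The optimised saddle point corresponds to a 54.5 kcal/mol barrier in electronic energy above the minimum at the reactant end of the path at B3LYP-D3(BJ)/def2-SVP in the gas phase. A single-point energy on the same geometry yields a 60.4 kcal/mol barrier in electronic energy above the minimum at the reactant end of the path at ωB97M-V/def2-TZVP//B3LYP-D3(BJ)/def2-SVP in the gas phase. As to the height, the blind forecast of 40.0 kcal/mol for the barrier in electronic energy above the minimum at the reactant end of the path at B3LYP-D3(BJ)/def2-SVP in the gas phase lies 14.5 kcal/mol under the calculated value.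

How does this place on the path count? The blind forecast that the transition state would be central holds: judged by how far the bond changes have come, the transition state is central.

Now the sequence of the bond changes, beginning with the new bond and the carbon-carbon bond. Along the path C5-C9 lags behind N6-C9. For the new bond and the nitrogen-nitrogen bond, the blind forecast that N6-C9 would change before N1-N6 along the path has the numbers leaning in its favour: they put N6-C9 ahead, though not by enough on every measure for a firm call.

What remains of the old bonds near the product end, where the two fragments are to be looked at? There at 98% of the stretch of the path in which the bonds change the electronic energy at B3LYP-D3(BJ)/def2-SVP in the gas phase is 12.5 kcal/mol above the minimum at the reactant end of the path, with N6-C9 at 1.39 Å (bond order 1.12), C5-C9 at 2.29 Å (0.05), N1-N6 at 2.30 Å (0.02).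

The last question is the shape of the path as a whole. The blind forecast that the path would run in two stages does not hold: along the path the bonds change in one stage.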